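`CC[CH:2]=[N+:3]=[N-:1].FC(F)(F)[C:4]#[CH:5]`

Two bonds have to be made here: C2-C5 forms and N1-C4 forms. The partners are `CC[CH:2]=[N+:3]=[N-:1]` and `FC(F)(F)[C:4]#[CH:5]`, and what comes out is `CC[C@H:2]1[N:3]=[N:1][C:4](C(F)(F)F)=[CH:5]1`. Reading the drawn structures, C2 is the carbon of the first molecule that carries the ethyl group, N3 is the middle nitrogen and N1 the end nitrogen. In the alkyne, C4 carries the trifluoromethyl group and C5 carries only a hydrogen. Along the way C2-N3 drops to a single bond, and the triple bond C5-C4 is drawn as a double bond in the product. At the saddle point the reacting atoms form a ring of five atoms, C2, N3, N1, C4 and C5. No bond is broken outright, so every atom of both partners ends up in the product.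

For somebody who wants to use a number from such a study, the practical questions come now. How high is the climb to that saddle point? And how does the answer depend on the level that is named beside it? The saddle point and the minima on both sides were optimised at B3LYP-D3(BJ)/def2-SVP, and each of the other levels was then applied to those structures. As for the convention, barriers are counted from the separated molecules; unless something else is named they are given in electronic energy, in the gas phase, at B3LYP-D3(BJ)/def2-SVP.

The shifts come before the barriers themselves, one level after another. In electronic energy in the gas phase, the change from B3LYP-D3(BJ)/def2-SVP to B3LYP/def2-SVP//B3LYP-D3(BJ)/def2-SVP raises the barrier, counted from the separated molecules, by 5.5 kcal/mol. For the next level, in electronic energy in the gas phase, the change from B3LYP-D3(BJ)/def2-SVP to B3LYP/6-31G(d)//B3LYP-D3(BJ)/def2-SVP raises the barrier, counted from the separated molecules, by 4.3 kcal/mol. Then comes the third of them: in electronic energy in the gas phase, the change from B3LYP-D3(BJ)/def2-SVP to B3LYP-D3(BJ)/def2-TZVP//B3LYP-D3(BJ)/def2-SVP raises the barrier, counted from the separated molecules, by 2.0 kcal/mol. Two further levels remain. In electronic energy in the gas phase, the change from B3LYP-D3(BJ)/def2-SVP to PBE0-D3(BJ)/def2-TZVP//B3LYP-D3(BJ)/def2-SVP moves the barrier, counted from the separated molecules, by 0.8 kcal/mol, which counts as about the same. Finally, in electronic energy in the gas phase, the change from B3LYP-D3(BJ)/def2-SVP to ωB97X-D/def2-TZVP//B3LYP-D3(BJ)/def2-SVP raises the barrier, counted from the separated molecules, by 4.9 kcal/mol.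

What do the barriers themselves look like? At the starting point the calculation finds a barrier of 5.8 kcal/mol in electronic energy above the separated molecules at B3LYP-D3(BJ)/def2-SVP in the gas phase. Next in the list stands a barrier of 11.2 kcal/mol in electronic energy above the separated molecules at B3LYP/def2-SVP//B3LYP-D3(BJ)/def2-SVP in the gas phase. Then comes a barrier of 10.0 kcal/mol in electronic energy above the separated molecules at B3LYP/6-31G(d)//B3LYP-D3(BJ)/def2-SVP in the gas phase. The fourth entry is a barrier of 7.8 kcal/mol in electronic energy above the separated molecules at B3LYP-D3(BJ)/def2-TZVP//B3LYP-D3(BJ)/def2-SVP in the gas phase. The computed value after that is a barrier of 6.5 kcal/mol in electronic energy above the separated molecules at PBE0-D3(BJ)/def2-TZVP//B3LYP-D3(BJ)/def2-SVP in the gas phase. The list of barriers closes with a barrier of 10.7 kcal/mol in electronic energy above the separated molecules at ωB97X-D/def2-TZVP//B3LYP-D3(BJ)/def2-SVP in the gas phase.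

And what is the energy of the product ring against the two separate partners? For the geometry's own level the answer is a reaction energy in electronic energy between the separate, relaxed molecules of the two sides at B3LYP-D3(BJ)/def2-SVP in the gas phase that comes to -61.0 kcal/mol. Two more entries of the same kind are a reaction energy in electronic energy between the separate, relaxed molecules of the two sides at B3LYP/def2-SVP//B3LYP-D3(BJ)/def2-SVP in the gas phase that comes to -55.4 kcal/mol and a reaction energy in electronic energy between the separate, relaxed molecules of the two sides at B3LYP/6-31G(d)//B3LYP-D3(BJ)/def2-SVP in the gas phase that comes to -58.7 kcal/mol. After these comes a reaction energy in electronic energy between the separate, relaxed molecules of the two sides at B3LYP-D3(BJ)/def2-TZVP//B3LYP-D3(BJ)/def2-SVP in the gas phase that comes to -55.6 kcal/mol. The remaining two levels give a reaction energy in electronic energy between the separate, relaxed molecules of the two sides at PBE0-D3(BJ)/def2-TZVP//B3LYP-D3(BJ)/def2-SVP in the gas phase that comes to -66.2 kcal/mol and a reaction energy in electronic energy between the separate, relaxed molecules of the two sides at ωB97X-D/def2-TZVP//B3LYP-D3(BJ)/def2-SVP in the gas phase that comes to -62.1 kcal/mol.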